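`C=[C:9]=[C:1](C=O)[CH2:5][C:6](C)=O`

I list the bonds. C6-C9 forms. C6-C5 breaks. Between reactant and product the acetyl carbon C6 changes its place from the methylene C5 to the allene centre C9. C1-C5 rises to a double bond. C9-C1 drops to a single bond. The reacting atoms C6, C9, C1 and C5 form a ring of four atoms at the transition state.

I write both reactions down. The formyl member is `C=[C:9]=[C:1](C=O)[CH2:5][C:6](C)=O>>C=[C:9]([C:6](C)=O)[C:1](C=O)=[CH2:5]`. The methyl member is `C=[C:9]=[C:1](C)[CH2:5][C:6](C)=O>>C=[C:9]([C:6](C)=O)[C:1](C)=[CH2:5]`. One group differs, the one on C1. C1 gains and gives up no bond as drawn, but it is bonded to C5 and to C9, and both bonds to them change their order. What does the group do to the barrier? What does it do to the two bonds at C6?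

I fix the convention for energies: unless something else is named, an energy here is an electronic energy at B3LYP-D3/TZVP in the gas phase, and a barrier is counted from the reactant as the data set optimised it on its own. The energies are the RGD1 data set's own, at B3LYP-D3/TZVP; the set assigned each saddle point to its reaction with a trained classifier and reports no path followed from any of them at a DFT level; bond orders and charges are ours, at B3LYP-D3(BJ)/def2-SVP on the data set's geometries. On the barriers the calculation says that going from the methyl member to the formyl member raises the barrier in electronic energy at B3LYP-D3/TZVP in the gas phase (above the reactant as the data set optimised it on its own) by 10.6 kcal/mol, from 58.7 kcal/mol to 69.3 kcal/mol.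

Now the saddle points. C5 sits next to C1, and I take the breaking bond at C5 to begin with. I find that C6-C5 at the transition state of the formyl member, 2.11 Å, is longer than that bond at the transition state of the methyl member, 2.00 Å. C9 is the other neighbour of C1, and for the forming bond C6-C9 at the transition state of the formyl member, 2.05 Å, is longer than that bond at the transition state of the methyl member, 1.98 Å. Within one member I set the two distances side by side: C6-C9 at the transition state of the formyl member, 2.05 Å, is shorter than C6-C5, 2.11 Å. In the other member, C6-C9 at the transition state of the methyl member, 1.98 Å, and C6-C5, 2.00 Å, are about the same.

How far has each bond come in bond order? I note that bond orders are Wiberg bond orders in the IAO basis, at B3LYP-D3(BJ)/def2-SVP on the data set's geometries. For the formyl case, at the transition state of the formyl member, C6-C9 is less advanced than C6-C5. On the average over both bonds, the mean share of their change in bond order that the two forming and breaking bonds have made at the transition state of the methyl member, 48%, and that at the transition state of the formyl member, 50%, are about the same, and the transition state is central in both members. How evenly do the bonds change? Here the synchronicity at the transition state of the formyl member, 0.75, is smaller than that at the transition state of the methyl member, 0.88.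

I check the product side too, where the reaction energy in electronic energy at B3LYP-D3/TZVP in the gas phase (between the molecules of the two sides, each as the data set optimised it on its own) for the formyl member, -7.1 kcal/mol, is higher than that for the methyl member, -10.6 kcal/mol.

Does the C6-C5 distance at the transition state go along with the barrier?

In this pair the lower barrier in electronic energy at B3LYP-D3/TZVP in the gas phase goes with the shorter C6-C5 distance at the transition state.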